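`C[C:6]#[CH:2].C1CCC([S:9][OH:3])C1>>C[C:6](=[CH2:2])[S@:9](C1CCCC1)=[O:3]`

`C[C:6]#[CH:2].c1cc([S:9][OH:3])ccn1>>C[C:6](=[CH2:2])[S@:9](c1ccncc1)=[O:3]`

The pair shown is made of two reactions of a single class: from left to right as drawn, a syn addition of a sulfenic acid to an alkyne over five centres, giving the vinyl sulfoxide each time.

The cyclopentyl member and the 4-pyridyl member share one left-hand molecule, propyne, whose triple bond joins the terminal carbon C2 to C6, the carbon that bears the methyl group. The other left-hand molecule in each member is a sulfenic acid, in which S9 is bonded to O3 and O3 carries H3. Each right-hand side holds one molecule, the vinyl sulfoxide of that member. The bond changes are the same in both members. Two bonds are new on the right-hand side, C2-H3 and C6-S9, and one is gone, O3-H3. The C2-C6 link, triple on the left, is drawn double on the right, with C2 now a methylene end. The sulfur-oxygen link, single on the left, is drawn double on the right. The one group that is changed is the group on S9. In the cyclopentyl member it is a saturated ring of five carbon atoms; in the 4-pyridyl member it is a six-membered ring with its nitrogen para to the carbon bonded to S9. On both sides of each reaction this group sits directly on S9, an atom whose bonds change, and next to O3 on the left and to both O3 and C6 on the right.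

For both members the reaction energy is taken between the separate, relaxed molecules of the two sides, right-hand side less left-hand side; what is compared throughout is the electronic reaction energy at B3LYP-D3(BJ)/def2-SVP; lower means further towards the negative; at 1.0 kcal/mol or less apart, two reaction energies are too close to call; the four numbers rest on the structures optimised in the gas phase.

Taken in the gas phase, the reaction energy is -27.5 kcal/mol in the cyclopentyl member's case and -22.9 kcal/mol in the 4-pyridyl member's: a difference of 4.6 kcal/mol, and the cyclopentyl member lies lower.

The cyclopentyl member has a reaction energy of -26.6 kcal/mol in a conductor-like polarizable continuum model of acetonitrile, the 4-pyridyl member one of -20.7 kcal/mol; the cyclopentyl member's reaction energy is the lower of the two, by 5.9 kcal/mol.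

On paper, the 4-pyridyl member's reaction forwards and the cyclopentyl member's backwards add up to an exchange, whose energy is the 4-pyridyl member's reaction energy less the cyclopentyl member's.

On going from the gas phase to the conductor-like model of acetonitrile the reaction energy of the cyclopentyl member shifts by +0.9 kcal/mol, the one of the 4-pyridyl member by +2.2 kcal/mol: the difference goes from +4.6 kcal/mol to +5.9 kcal/mol, a change of 1.3 kcal/mol.

In this class, where 217 pairs of 172 reactions are counted, 0.5 kcal/mol is the median size of a difference's change, 0.7 kcal/mol that of a reaction energy's shift; in eight pairs out of ten the change is 0.9 kcal/mol or less; 144 pairs can be ranked in the gas phase, and in the conductor-like model of acetonitrile the ranking is unchanged in 133, reversed in none and lost, as too close, in 11; this pair was itself counted.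

Looking ahead to the next pair of this class, estimate the difference in the conductor-like model of acetonitrile by the one in the gas phase; eight times out of ten the two lie within 0.9 kcal/mol; of the 144 ranked pairs the ranking survives in 133; the 0.5 kcal/mol of a difference compares with 0.7 kcal/mol for a reaction energy on its own: larger, though not double; the 0.9 kcal/mol reflects how the differences scatter, not how accurate the continuum model is.

The rule, applied to this pair, misses by 1.3 kcal/mol, outside the 0.9 kcal/mol allowed; the cyclopentyl member stays the lower member, in the gas phase and in the conductor-like model of acetonitrile.

How often such an estimate holds was counted on some computed cases of the class; for further cases it may hold less often.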